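`C[C:3]#[N+:4][CH2-:2].COC[C:9]#[C:5]C>>COC[C:9]1=[C:5](C)[CH2:2][N:4]=[C:3]1C`

`C[C:3]#[N+:4][CH2-:2].CC[C:9]#[C:5]C>>CC[C:9]1=[C:5](C)[CH2:2][N:4]=[C:3]1C`

Taken from left to right as drawn, each of the two reactions is a 1,3-dipolar cycloaddition of a nitrile ylide to an alkyne.

One group separates these two reactions: C9 of the alkyne carries methoxymethyl in the methoxymethyl member and ethyl in the ethyl member. The methoxymethyl group has an oxygen between its methylene and its methyl; in the ethyl group those two carbons are bonded directly. The left-hand side of each member is two molecules. One is the nitrile ylide: a methylene end, C2, bonded to N4, with N4 triply bonded to a carbon, C3, that carries a methyl group. The drawing puts a positive charge on N4 and a negative charge on C2. The other is the alkyne, with a methyl group on C5. The right-hand side of each member is one molecule, a five-membered ring with one nitrogen and no formal charges. Its ring atoms run C3, N4, C2, C5, C9. The new bonds are C3-C9 and C2-C5. C9-C5 drops to a double bond, and the carbon-nitrogen triple bond of the ylide becomes a double bond as well. No bond is gone entirely. The varied group sits directly on C9, a reacting atom, on both sides: an alkyne carbon on the left, a ring carbon on the right. The oxygen of the methoxymethyl group stands two bonds from C9.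

Which member has the lower, that is the more negative, reaction energy is said only for differences above 1.0 kcal/mol; the reaction energies compared are electronic ones, from the single level B3LYP-D3(BJ)/def2-SVP; the same structures, those optimised in the gas phase, are used in both media; one definition serves both members: right-hand side less left-hand side, taken between the separate, relaxed molecules of the two sides.

The reaction energies in the gas phase are -93.5 kcal/mol (the methoxymethyl member) and -90.8 kcal/mol (the ethyl member); the two differ by 2.7 kcal/mol, with the methoxymethyl member the lower.

In a conductor-like polarizable continuum model of toluene the methoxymethyl member shows a reaction energy of -93.2 kcal/mol, the ethyl member one of -90.5 kcal/mol, so that the methoxymethyl member lies 2.7 kcal/mol lower.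

The difference, the ethyl member's reaction energy less the methoxymethyl member's, is itself a reaction energy: that of a formal exchange, the ethyl member's reaction run forwards and the methoxymethyl member's run backwards.

The methoxymethyl member's reaction energy shifts by +0.3 kcal/mol between the gas phase and the conductor-like model of toluene; the ethyl member's shifts by +0.3 kcal/mol; the difference is +2.7 kcal/mol both times: unchanged to the tenth.

In this class, where 330 pairs of 305 reactions are counted, one reaction energy shifts by 0.6 kcal/mol and a pair's difference by 0.2 kcal/mol (median sizes); in eight pairs out of ten the difference changes by 0.3 kcal/mol at most; ranking is possible in the gas phase for 193 pairs: in the conductor-like model of toluene the ranking comes out the same in 183, opposite in none, too close to call in 10; the pairs counted for the class include this pair.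

If a pair is a new one of this class, estimate the difference in the conductor-like model of toluene by the one in the gas phase; eight times out of ten the two lie within 0.3 kcal/mol; of the 193 ranked pairs the ranking survives in 183; single reaction energies are shifted at least twice as much, 0.6 kcal/mol against 0.2 kcal/mol in the median; agreement between the two settings is counted; the accuracy of the continuum model is a separate matter.

The rule holds exactly here: the difference is the same to the tenth at both settings; and the methoxymethyl member keeps the lower reaction energy from the gas phase to the conductor-like model of toluene.

How often such an estimate holds was counted on some computed cases of the class; for further cases it may hold less often.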